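`Cc1ccc(N2CC[CH2:7][N:4]([C:1]([c:2]3c4ccccc4n(C)[cH:3]3)=[O:6])[CH2:5]C2)nn1`

A pyridazine ring bearing a methyl group is joined through one of its carbons to a nitrogen of a seven-membered ring that holds a second nitrogen, N4. This N4 carries the carbonyl group C1-O6, and C1 is bonded to C2 of an indole whose own nitrogen bears a methyl group. The labelled structure is `Cc1ccc(N2CC[CH2:7][N:4]([C:1]([c:2]3c4ccccc4n(C)[cH:3]3)=[O:6])[CH2:5]C2)nn1`

The moving part read off this drawing is C1-N4. The step is a rotation about the carbon-nitrogen bond of a tertiary amide. The ring methylene groups C5 and C7 are both bonded to N4, and O6 can lie beside either one. The source is the neural network potential OrbMol v2.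

Working from the drawing alone, the forecaster took the barrier to measure chiefly the lost donation of the N4 lone pair into the carbonyl, with N4 pyramidalising at the top and the seven-membered ring standing across the carbonyl plane. A plain dialkyl amide, the forecaster judged, would cost considerably more than this one in the gas phase. Here, the reasoning continued, the indole nitrogen pushes density through C3 and C2 into the carbonyl, competing with N4 from the start and donating further at the top. The forecaster added that crowding between the amide and the indole would unsettle the start, while the flexible ring would relieve some strain on twisting. The two forms, on this reading, differ only in which alkyl-type carbon lies beside O6, and with the pyridazine distant the forecaster looked for a tiny gap, leaning slightly uphill. For the axis, the forecaster pictured a stretch at the top toward a single bond to a pyramidal nitrogen.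

All is gas phase and electronic energy, with the first minimum as the zero, unless said otherwise. The calculation gives an 11.2 kcal/mol barrier in electronic energy. Only one starting conformer was followed. Counted from the start, the final form is 2.9 kcal/mol higher in electronic energy. The reverse direction carries a return barrier of 8.3 kcal/mol in electronic energy. The thermal treatment gives a free energy barrier of 11.1 kcal/mol (298 K, Grimme), and the free energy of the step comes to 2.7 kcal/mol.

The side of O6 is held by C7 at the outset and by C5 at the finish. The torsion O6-C1-N4-C7 goes from about 0° at the outset to 66° at the top and to about 145° at the finish. At the outset the dihedral angle O6-C1-N4-C5 is about -150°, at the top -59°, at the finish about -5°. At the top C7 and C5 straddle the carbonyl plane and lean toward O6. C1-N4 is 1.38 Å at the outset, 1.45 Å at the top and 1.38 Å at the finish. The angle sum at N4 goes from 354° at the outset to about 335° at the top and to 352° at the finish. C1-O6 moves from 1.22 Å through 1.21 Å at the top to 1.22 Å. C1-C2 turns as well on the way. The tilt about C1-C2, counted from flat, reads about 15° at the top, against about 40° at the outset and about 40° at the finish. C1-C2 goes from 1.48 Å at the outset to 1.46 Å at the top and to 1.48 Å at the finish. The bond can also turn with the nitrogen pyramid inverted; that saddle point was not computed.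

Three verdicts complete the comparison. The forecast of 13.5 kcal/mol for the barrier was 2.3 kcal/mol too high. For end minus start the guess was 0.2 kcal/mol, 2.7 kcal/mol too low. The potential imitates ωB97M-V/def2-TZVPD. The guess for the axis at the saddle point, 1.44 Å, lay 0.01 Å too short.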